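Start with what sits at the reacting atoms, straight from the drawing: `CC(=O)[N-:7]/[N+:8](C)=[N:9]/C.CC(=O)[C:4]#[CH:3]>>CC(=O)[N:7]1[N:8](C)[N:9](C)[CH:3]=[C:4]1C(C)=O`. The step drawn here, read from left to right, is a 1,3-dipolar cycloaddition of an azimine to an alkyne.

Azimine side: a chain of three nitrogens, N7, N8 and N9. N7, at one end, carries an acetyl group and the formal negative charge. N8, in the middle, carries a methyl group and the formal positive charge. N9, at the other end, carries a methyl group as well and is joined to N8 by the drawn double bond, whereas the link between N7 and N8 is drawn single. Neither end nitrogen has a hydrogen on it.

Alkyne side: the triple bond runs between C3 and C4. C3 is the terminal carbon and carries one hydrogen. C4 is the inner carbon, and the carbonyl carbon of an acetyl group is bonded straight to it. Note for later: each partner has an acetyl group on one reacting atom, N7 in the azimine and C4 in the alkyne, and those are the two atoms that get joined.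

Bond changes, as drawn: two bonds form, N9-C3 and N7-C4. So the methyl-bearing nitrogen bonds to the hydrogen-bearing carbon, and the acetyl-bearing nitrogen bonds to the acetyl-bearing carbon. N9-N8 drops to a single bond. C3-C4 drops to a double bond.

New in the product: a ring of five atoms as drawn, closed by those two new bonds, with the two acetyl groups on neighbouring ring atoms, N7 and C4. No atom in it carries a formal charge.

Barriers from the complex of the two partners, in electronic energy, in the gas phase, on geometries optimised at B3LYP-D3(BJ)/def2-SVP. The two molecules first bind to a complex that lies 13.7 kcal/mol below them at B3LYP-D3(BJ)/def2-SVP; the saddle point lies above that complex and 0.1 kcal/mol below the separated molecules: hence the barriers here count from the complex. The depth of the complex is no sharp number here: in a double-zeta basis close partners borrow each other's basis functions, and that lowers both the complex and the transition state by a few kcal/mol against the separated molecules. Between B3LYP-D3(BJ)/def2-SVP and B3LYP-D3(BJ)/def2-TZVP this step's barrier moves by +1.6 kcal/mol: from 13.6 kcal/mol to 15.2 kcal/mol. In its class, 304 steps computed alike, the same change comes to +2.2 kcal/mol in the median and to between +1.6 kcal/mol and +2.8 kcal/mol in eight of ten: this step lies at the lower edge of that span. What to allow for on a next step of this class computed alike: 0.6 kcal/mol around the barrier at B3LYP-D3(BJ)/def2-SVP with the class's median added, as in eight of ten or more of these steps. This step's own sum, 15.8 kcal/mol, misses its barrier at B3LYP-D3(BJ)/def2-TZVP by 0.6 kcal/mol: within the allowance; with nothing added the two barriers lie 1.6 kcal/mol apart; this step is one of the 304 steps counted.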